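`FC(F)(F)c1cccc([C:1]2=[CH:3][CH:8]=[CH:7][C@@H:5]2[SiH3:6])c1`

There is one bond to be made, Si6-C1, and one to be broken, Si6-C5, in the reaction `FC(F)(F)c1cccc([C:1]2=[CH:3][CH:8]=[CH:7][C@@H:5]2[SiH3:6])c1>>FC(F)(F)c1cccc([C@@:1]2([SiH3:6])[CH:3]=[CH:8][CH:7]=[CH:5]2)c1`. Both belong to one silicon atom, Si6, and the two carbons it deals with, C1 and C5, are neighbours in a five-membered carbon ring. On the reactant side that ring is a cyclopentadiene: C1-C3 and C8-C7 are its double bonds, C3-C8 stands single between them, and C5 is the saturated ring carbon, bearing a hydrogen and the silyl group. C1 bears the aryl ring, which carries a trifluoromethyl group meta to the point of attachment. The atoms of that aryl ring are unlabelled, and none of its bonds stands among those that change.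

Si6-C5 breaks and Si6-C1 forms, so the silyl group passes from one ring carbon to its neighbour, and the ring itself stays intact. The hydrogen stays on C5. C1 now holds four single bonds, to the aryl ring, the silyl group and two ring carbons, so it gives up its double bond: C1-C3 drops to a single bond. C5 has lost a partner and takes up a double bond: C5-C7 rises to a double bond. Round the ring the remaining pair is redrawn as well: C8-C7 drops to a single bond and C3-C8 rises to a double bond. The product is again a cyclopentadiene, now with C1 as its saturated carbon. Reactant and product are isomers joined through one saddle point, and the height of that saddle point is the question.

Energies are electronic, at B3LYP-D3(BJ)/def2-SVP; the barrier is counted from the minimum at the reactant end of the path; each number in a solvent rests on single points at the gas-phase geometries and is set against the gas phase; 0.5 kcal/mol or less counts as about the same. The calculation finds a barrier of 17.3 kcal/mol in the gas phase for the passage of the silyl group. For acetonitrile, the conductor-like model leaves the barrier unchanged to the tenth of a kcal/mol; SMD raises it by 0.1 kcal/mol: both count as about the same as in the gas phase. For toluene, the conductor-like model leaves the barrier unchanged to the tenth of a kcal/mol; SMD raises it by 0.2 kcal/mol: both count as about the same as in the gas phase. Acetonitrile and toluene leave the barrier about where the other does, 0.0 kcal/mol apart, both in the conductor-like model. The charges are IAO charges. The labelled atoms are, as drawn, the ring carbons C1, C3, C5, C7 and C8 and the silicon atom Si6; at them Si6-C1 forms, Si6-C5 breaks, C5-C7 rises to a double bond, C3-C8 rises to a double bond, C1-C3 drops to a single bond and C8-C7 drops to a single bond. Signs aside, the labelled atoms bear about as much charge at the transition state as at the reactant end of the path. In every 100 steps computed alike whose labelled atoms bear about as much charge, signs aside, at the transition state, acetonitrile in the conductor-like model lowers the barrier in 46, raises it in 18 and leaves it about the same in 36: this step belongs to the 36 with about the same barrier; in SMD acetonitrile leaves this step's barrier about the same.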